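Exam question: for the step `C[C:9]1=[CH:2][CH2:6][CH:10]=[C:7](c2cccc(Cl)c2)[CH2:11]1>>C[c:9]1[cH:2][cH:6][cH:10][c:7](-c2cccc(Cl)c2)[cH:11]1.[H][H]`, how high is the barrier at each of five levels of theory?

H6-H11 has to form, and H6-C6 and C11-H11 have to break. The step drawn here, read from left to right, is a loss of dihydrogen from a cyclohexa-1,4-diene to an arene. The reactant is a six-membered carbon ring. C6 and C11 are its two methylene carbons; they stand across the ring from each other, and each gives up one hydrogen and keeps one. Between them lie the drawn double bonds C2-C9 and C7-C10. C9 bears the methyl group and C7 bears the chlorophenyl group. H6 and H11 leave as one molecule, and the ring ends as an arene.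

The saddle point for this change and the minima on both sides were optimised at B3LYP-D3(BJ)/def2-SVP, and every other level is a single point on those structures. Two things are open. What does each other level do to the barrier, and what barrier stands at each level? And how do the two ends of the path compare?

For the energies that come now, barriers are counted from the minimum at the reactant end of the path; unless something else is named they are given in electronic energy, in the gas phase, at B3LYP-D3(BJ)/def2-SVP. The series opens with the level that keeps the basis set of the optimisation. Here, going from B3LYP-D3(BJ)/def2-SVP to PBE0-D3(BJ)/def2-SVP//B3LYP-D3(BJ)/def2-SVP, in electronic energy in the gas phase, moves the barrier, counted from the minimum at the reactant end of the path, by 0.1 kcal/mol, which counts as about the same. The next level has a basis set of its own, and going from B3LYP-D3(BJ)/def2-SVP to M06-2X/6-311+G(d,p)//B3LYP-D3(BJ)/def2-SVP, in electronic energy in the gas phase, raises the barrier, counted from the minimum at the reactant end of the path, by 4.4 kcal/mol. The two remaining levels share a basis set. For the first of them, going from B3LYP-D3(BJ)/def2-SVP to ωB97M-V/def2-TZVP//B3LYP-D3(BJ)/def2-SVP, in electronic energy in the gas phase, raises the barrier, counted from the minimum at the reactant end of the path, by 3.6 kcal/mol. For the second, going from B3LYP-D3(BJ)/def2-SVP to ωB97X-D/def2-TZVP//B3LYP-D3(BJ)/def2-SVP, in electronic energy in the gas phase, raises the barrier, counted from the minimum at the reactant end of the path, by 5.2 kcal/mol.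

Now the barriers themselves, in the same order of levels. The calculation starts from a 46.5 kcal/mol barrier in electronic energy above the minimum at the reactant end of the path at B3LYP-D3(BJ)/def2-SVP in the gas phase. Then comes a 46.6 kcal/mol barrier in electronic energy above the minimum at the reactant end of the path at PBE0-D3(BJ)/def2-SVP//B3LYP-D3(BJ)/def2-SVP in the gas phase. The next single point returns a 50.9 kcal/mol barrier in electronic energy above the minimum at the reactant end of the path at M06-2X/6-311+G(d,p)//B3LYP-D3(BJ)/def2-SVP in the gas phase. The step then shows a 50.1 kcal/mol barrier in electronic energy above the minimum at the reactant end of the path at ωB97M-V/def2-TZVP//B3LYP-D3(BJ)/def2-SVP in the gas phase. The series closes with a 51.6 kcal/mol barrier in electronic energy above the minimum at the reactant end of the path at ωB97X-D/def2-TZVP//B3LYP-D3(BJ)/def2-SVP in the gas phase.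

The two ends of the path come last, again level by level. The optimisation brings a reaction energy in electronic energy between the minima at the two ends of the path at B3LYP-D3(BJ)/def2-SVP in the gas phase that comes to -1.6 kcal/mol, and the next single point brings a reaction energy in electronic energy between the minima at the two ends of the path at PBE0-D3(BJ)/def2-SVP//B3LYP-D3(BJ)/def2-SVP in the gas phase that comes to 2.9 kcal/mol. After these stand a reaction energy in electronic energy between the minima at the two ends of the path at M06-2X/6-311+G(d,p)//B3LYP-D3(BJ)/def2-SVP in the gas phase that comes to -0.3 kcal/mol and a reaction energy in electronic energy between the minima at the two ends of the path at ωB97M-V/def2-TZVP//B3LYP-D3(BJ)/def2-SVP in the gas phase that comes to 0.7 kcal/mol. The remaining single point brings a reaction energy in electronic energy between the minima at the two ends of the path at ωB97X-D/def2-TZVP//B3LYP-D3(BJ)/def2-SVP in the gas phase that comes to 0.9 kcal/mol.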